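`[F:9][C:1][F:6].CC(C)(c1ccc([N+](=O)[O-])cc1)[C:7]#[CH:8]`

Two fluorine atoms, F9 and F6, sit on C1 of difluorocarbene, and C1 carries nothing else; in the partner, a terminal alkyne, the reacting atoms are the two ends of a triple bond, with one hydrogen on C8 and a quaternary carbon on C7: `[F:9][C:1][F:6].CC(C)(c1ccc([N+](=O)[O-])cc1)[C:7]#[CH:8]>>CC(C)(c1ccc([N+](=O)[O-])cc1)[C:7]1=[CH:8][C@@:1]1([F:9])[F:6]`. The step drawn here, read from left to right, is an addition of a singlet carbene to an alkyne (a cyclopropene forms). Difluorocarbene is a single carbon with two bonds, both to fluorine, and it is drawn with no formal charge on C1. The alkyne partner is neutral overall; its only formal charges lie in the nitro group, a positive nitrogen and a negative oxygen. The quaternary carbon on C7 bears two methyl groups and a benzene ring, and this ring carries the nitro group at the position opposite that carbon. The quaternary carbon stands between the benzene ring and C7, so no ring carbon is bonded to a reacting atom. Besides the triple bond, C8 carries only its hydrogen, so one end of the alkyne is substituted and the other is not. Two bonds form in this step, C1-C8 and C1-C7, and both start from the carbene carbon. The bond C8-C7, drawn as a triple bond in the alkyne, is drawn as a double bond in the product. Every atom of the two reactants ends up in the one product. New in that product is a three-membered ring of C1, C7 and C8, with the double bond inside the ring and with C1 now a saturated ring carbon bearing F9 and F6. The geometries come from B3LYP-D3(BJ)/def2-SVP; the barriers, electronic energies in the gas phase, count from the separated molecules. This step's barrier reads 9.7 kcal/mol at M06-2X/def2-TZVP and 11.4 kcal/mol at ωB97M-V/def2-TZVP, a move by +1.7 kcal/mol. Over 35 steps of the class, computed alike, that change has a median of +1.6 kcal/mol; its middle eight tenths run from +1.0 kcal/mol to +1.9 kcal/mol: this step lies inside that span. The barrier at M06-2X/def2-TZVP with the class's median added came within 0.6 kcal/mol of the barrier at ωB97M-V/def2-TZVP in eight of ten or more of these steps: allow for as much on a next step of the class. This step's own sum, 11.3 kcal/mol, misses its barrier at ωB97M-V/def2-TZVP by 0.1 kcal/mol: within the allowance; taken as it is, the barrier at M06-2X/def2-TZVP misses that at ωB97M-V/def2-TZVP by 1.7 kcal/mol; this step is one of the 35 steps counted.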